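In `C[Se@@:8](=[O:2])[CH2:9][CH2:3]c1ccoc1>>C[Se:8][OH:2].c1cc([CH:3]=[CH2:9])co1`, what becomes of the bonds H3-O2, H3-C3 and C9-Se8, and what is each molecule?

The step drawn here, read from left to right, is a selenoxide syn elimination. H3-O2 is the one new bond in the drawing. H3-C3 breaks and C9-Se8 breaks, and H3 passes from C3 to O2. C3-C9, a single bond in the reactant, rises to a double bond.

Now the molecules. The selenium of the reactant, Se8, is drawn as a stereocentre and carries a methyl group, the doubly bonded oxygen O2 and the methylene carbon C9. C9 is bonded to C3, a second methylene carbon, and C3 carries H3 and a furan ring, a five-membered ring with one oxygen. That ring is joined to C3 through a ring carbon with no bond to the ring oxygen. Two molecules come out of the step. One is a selenenic acid, in which Se8 carries the methyl group and a single bond to O2, and O2 carries the former H3. The other is a vinylfuran, whose vinyl group consists of C3, bonded to the ring, and the terminal methylene carbon C9.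

No structure was relaxed in a solvent model: each such model acts on the gas-phase geometries as they are; a barrier is counted from the reactant at its lowest located minimum; one level serves throughout, B3LYP-D3(BJ)/def2-SVP, and the energies are electronic. This step's barrier is 20.7 kcal/mol in a conductor-like polarizable continuum model of acetonitrile and 20.2 kcal/mol in the SMD (solvation model based on density) continuum model of acetonitrile; that makes a shift of -0.5 kcal/mol. With 148 steps of this class counted, the shift of the barrier has -0.4 kcal/mol as its median and -0.7 kcal/mol to -0.1 kcal/mol as the span of eight in ten; this step, itself counted, lies within that span. As for a further step of this class, to get the barrier in the SMD model of acetonitrile, take 0.4 kcal/mol off the one in the conductor-like model of acetonitrile; the margin that goes with the estimate is 0.3 kcal/mol (so far does the span reach from its median); the margin tells how well the one model's barrier can stand in for the other's, nothing on either model's accuracy; more than half of the median shift is margin here (0.3 kcal/mol of 0.4 kcal/mol): the direction carries to a further step, the size much less so. This step's barrier by the rule is 20.7 kcal/mol less 0.4 kcal/mol, which is 20.3 kcal/mol, while the SMD model of acetonitrile gives 20.2 kcal/mol; the gap, 0.1 kcal/mol, lies inside the margin; with nothing taken off the gap would be 0.5 kcal/mol.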